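`O=Cc1ccc[c:3]([N+:7]#[C-:6])c1`

Let us start with what is on the board. We have a benzene ring with two substituents. One is a formyl group. The other is an isocyanide group, with N7 on the ring carbon C3 and a triple bond out to the terminal carbon C6. N7 bears the formal positive charge and C6 the formal negative one. The formyl group sits meta to C3. Here is the step: `O=Cc1ccc[c:3]([N+:7]#[C-:6])c1>>O=Cc1ccc[c:3]([C:6]#[N:7])c1`. The step drawn here, read from left to right, is a rearrangement of an isocyanide to a nitrile. Reading across the arrow, C3-C6 forms and C3-N7 breaks.

What should that cost? The forecaster pictured a triangular transition state with C3 partly bonded to both N7 and C6. The forecaster reasoned that the migrating ring would slide across the triple bond in a single unimolecular step. It argued that this cyclic arrangement should keep the bonding intact and that the barrier should stay clear of the values of bond homolysis. The forecaster judged that the meta formyl group should reach C3 by a weak inductive effect and should change the barrier slightly. On the overall energy the forecaster reasoned that the nitrile should be the steadier molecule, with a carbon-carbon single bond and a triple bond free of charge separation. The forecaster expected the formyl group to leave that gap unchanged.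

Before any number enters, we fix the count: barriers are counted from the reactant at its lowest located minimum; unless something else is named they are given in electronic energy, in the gas phase, at ωB97M-V/def2-TZVP//B3LYP-D3(BJ)/def2-SVP. Now the climb itself, where the saddle point comes out with a barrier in electronic energy above the reactant at its lowest located minimum at ωB97M-V/def2-TZVP//B3LYP-D3(BJ)/def2-SVP in the gas phase that comes to 37.1 kcal/mol. The blind forecast of 38.0 kcal/mol for the barrier in electronic energy above the reactant at its lowest located minimum at ωB97M-V/def2-TZVP//B3LYP-D3(BJ)/def2-SVP in the gas phase was 0.9 kcal/mol too high, which counts as a hit.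

From where else can we count? A second starting point gives a barrier in electronic energy above the minimum at the reactant end of the path at ωB97M-V/def2-TZVP//B3LYP-D3(BJ)/def2-SVP in the gas phase that comes to 37.1 kcal/mol.

Now we keep the geometries and change the level. With the saddle point and the minima on both sides kept as optimised at B3LYP-D3(BJ)/def2-SVP, the barrier in electronic energy above the reactant at its lowest located minimum in the gas phase comes to 42.2 kcal/mol at B3LYP-D3(BJ)/def2-SVP, 38.8 kcal/mol at B3LYP/6-31G(d), 39.1 kcal/mol at B3LYP-D3(BJ)/6-31G(d), 37.9 kcal/mol at PBE0-D3(BJ)/def2-TZVP and 37.1 kcal/mol at ωB97M-V/def2-TZVP. Let us take the shifts one at a time. Set against B3LYP-D3(BJ)/def2-SVP, B3LYP/6-31G(d)//B3LYP-D3(BJ)/def2-SVP lowers the barrier, counted from the reactant at its lowest located minimum, by 3.4 kcal/mol, both in electronic energy in the gas phase. Next on the board, set against B3LYP-D3(BJ)/def2-SVP, B3LYP-D3(BJ)/6-31G(d)//B3LYP-D3(BJ)/def2-SVP lowers the barrier, counted from the reactant at its lowest located minimum, by 3.1 kcal/mol, both in electronic energy in the gas phase. We write up the third beside them: set against B3LYP-D3(BJ)/def2-SVP, PBE0-D3(BJ)/def2-TZVP//B3LYP-D3(BJ)/def2-SVP lowers the barrier, counted from the reactant at its lowest located minimum, by 4.3 kcal/mol, both in electronic energy in the gas phase.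

Where does the step lead? The path closes with a reaction energy of -19.6 kcal/mol in electronic energy between the minima at the two ends of the path at ωB97M-V/def2-TZVP//B3LYP-D3(BJ)/def2-SVP in the gas phase. The two molecules show a reaction energy of -19.6 kcal/mol in electronic energy between the separate, relaxed molecules of the two sides at ωB97M-V/def2-TZVP//B3LYP-D3(BJ)/def2-SVP in the gas phase. We also find a reaction energy of -19.1 kcal/mol in electronic energy between the minima at the two ends of the path at B3LYP-D3(BJ)/def2-SVP in the gas phase. The blind forecast of -23.0 kcal/mol for the reaction energy in electronic energy between the separate, relaxed molecules of the two sides at ωB97M-V/def2-TZVP//B3LYP-D3(BJ)/def2-SVP in the gas phase was 3.4 kcal/mol too low.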